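The groups on and next to the reacting atoms can be read off the reaction as drawn: `Clc1ccc([C:5]#[N+:9][S-:3])cc1.CO[C:8]#[C:2]C>>CO[c:8]1[c:5](-c2ccc(Cl)cc2)[n:9][s:3][c:2]1C`. As drawn, from left to right, this step is a 1,3-dipolar cycloaddition of a nitrile sulfide to an alkyne.

The nitrile sulfide `Clc1ccc([C:5]#[N+:9][S-:3])cc1` is a chain of three atoms, in the order C5, N9, S3. C5 is triply bonded to N9 and carries a para-chlorophenyl group. N9 bears the formal positive charge. S3, at the end of the chain, bears the formal negative charge and carries no substituent. The alkyne `CO[C:8]#[C:2]C` has a different group on each end of its triple bond C8-C2: C8 carries a methoxy group, attached through its oxygen, and C2 carries a methyl group. Hydrogen sits on neither C8 nor C2.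

The product side holds one molecule, `CO[c:8]1[c:5](-c2ccc(Cl)cc2)[n:9][s:3][c:2]1C`, an isothiazole. Every atom of both reactants stands in this product, and it is drawn without formal charges. Its ring has five members: three carbons, then a nitrogen and a sulfur bonded to each other. Two bonds form. The new bond C5-C8 joins the aryl-bearing carbon of the nitrile sulfide to the methoxy-bearing carbon of the alkyne, and the new bond S3-C2 joins the sulfur to the methyl-bearing carbon. Neither triple bond of the two reactants stands on the product side, where the atoms of each pair are joined by a ring bond. The drawing thereby places the methoxy-bearing carbon next to the aryl-bearing carbon, and the methyl-bearing carbon next to the sulfur.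

The two levels differ in how the energy is computed, not in the structures: the geometries are those of B3LYP-D3(BJ)/def2-SVP; a reaction energy is the difference between the separate, relaxed molecules of the two sides; electronic energies in the gas phase are used throughout. The reaction energy of this step is -84.1 kcal/mol at B3LYP-D3(BJ)/def2-SVP, -91.7 kcal/mol at ωB97M-V/def2-TZVP, a shift of -7.6 kcal/mol. In this class, with 396 steps counted, the median shift is -6.5 kcal/mol, with eight of ten between -8.3 kcal/mol and -4.7 kcal/mol; this step, one of those counted, lies inside that span. With a further step of this class in hand, its reaction energy at B3LYP-D3(BJ)/def2-SVP less 6.5 kcal/mol stands for the one at ωB97M-V/def2-TZVP, usually to within 1.8 kcal/mol (how far that span reaches from its median); the margin is on the shift between the two levels alone, not on how accurate either level is. Worked on this step, -84.1 kcal/mol less 6.5 kcal/mol makes -90.6 kcal/mol; the value computed at ωB97M-V/def2-TZVP is -91.7 kcal/mol, a gap of 1.1 kcal/mol, inside the margin.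

How often such an estimate holds was counted on some computed cases of the class; for further cases it may hold less often.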